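You need two bonds for this step, and you can read them off the labels in `CC(=O)/[C:6]([CH-:5][N+:2](C)=[CH2:1])=[C:7](\C)[CH3:9]>>CC(=O)/[C:6](=[CH:5]/[N:2](C)[CH3:1])[C:7](C)=[CH2:9]`: H9-C1 forms and H9-C9 breaks. Where does H9 start? On C9, a methyl carbon attached to C7. Where does it end up? On C1, the methylene carbon doubly bonded to N2. In the reactant, N2 carries the positive charge and C5 the negative one. Now walk along the chain between the two carbons that exchange H9: C9, C7, C6, C5, N2, C1. That chain has six atoms. Compare the two drawings and you see what happens along it: C9-C7 rises to a double bond, C7-C6 drops to a single bond, C6-C5 rises to a double bond, and N2-C1 drops to a single bond. The product carries no formal charge on N2 or C5. The step drawn here, read from left to right, is a [1,6] shift of hydrogen from a methyl group, cis to the dipole on the far carbon of the vinyl group, to the methylene end of a vinyl azomethine ylide, giving an N-methyl-1-aminodiene.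

The saddle point and the minima on both sides were optimised at B3LYP-D3(BJ)/def2-SVP in the gas phase. Every other level you meet here is a single point on those structures. Two questions are open. What does each change of level do to the barrier? And how high is the barrier at each level? For this step, unless something else is named, barriers are counted from the reactant at its lowest located minimum and given in electronic energy, in the gas phase, at B3LYP-D3(BJ)/def2-SVP.

Begin with a change of basis set alone. From B3LYP-D3(BJ)/def2-SVP to B3LYP-D3(BJ)/def2-TZVP//B3LYP-D3(BJ)/def2-SVP the barrier, counted from the reactant at its lowest located minimum, rises by 2.9 kcal/mol; both barriers are in electronic energy in the gas phase. A second basis set gives the next case. From B3LYP-D3(BJ)/def2-SVP to B3LYP-D3(BJ)/6-31G(d)//B3LYP-D3(BJ)/def2-SVP the barrier, counted from the reactant at its lowest located minimum, moves by 0.5 kcal/mol: the two values count as about the same; both barriers are in electronic energy in the gas phase. Now keep that basis set and take away the dispersion term. From B3LYP-D3(BJ)/def2-SVP to B3LYP/6-31G(d)//B3LYP-D3(BJ)/def2-SVP the barrier, counted from the reactant at its lowest located minimum, moves by 0.9 kcal/mol: the two values count as about the same; both barriers are in electronic energy in the gas phase. Then change functional and basis set at once. From B3LYP-D3(BJ)/def2-SVP to M06-2X/6-311+G(d,p)//B3LYP-D3(BJ)/def2-SVP the barrier, counted from the reactant at its lowest located minimum, rises by 4.2 kcal/mol; both barriers are in electronic energy in the gas phase.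

What are the barriers themselves? Your starting point is a barrier of 2.8 kcal/mol above the reactant at its lowest located minimum, in electronic energy at B3LYP-D3(BJ)/def2-SVP in the gas phase. Take the other levels in the same order as before. The first of them gives a barrier of 5.7 kcal/mol above the reactant at its lowest located minimum, in electronic energy at B3LYP-D3(BJ)/def2-TZVP//B3LYP-D3(BJ)/def2-SVP in the gas phase. The second gives a barrier of 3.3 kcal/mol above the reactant at its lowest located minimum, in electronic energy at B3LYP-D3(BJ)/6-31G(d)//B3LYP-D3(BJ)/def2-SVP in the gas phase. The third gives a barrier of 3.7 kcal/mol above the reactant at its lowest located minimum, in electronic energy at B3LYP/6-31G(d)//B3LYP-D3(BJ)/def2-SVP in the gas phase. The fourth gives a barrier of 7.0 kcal/mol above the reactant at its lowest located minimum, in electronic energy at M06-2X/6-311+G(d,p)//B3LYP-D3(BJ)/def2-SVP in the gas phase.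

Now the other end of the path: how much energy separates the reactant from the product? The list opens with a reaction energy of -28.3 kcal/mol between the reactant and the product, each at its lowest located minimum, in electronic energy at B3LYP-D3(BJ)/def2-SVP in the gas phase. Next stands a reaction energy of -26.8 kcal/mol between the reactant and the product, each at its lowest located minimum, in electronic energy at B3LYP-D3(BJ)/def2-TZVP//B3LYP-D3(BJ)/def2-SVP in the gas phase. Then comes a reaction energy of -29.5 kcal/mol between the reactant and the product, each at its lowest located minimum, in electronic energy at B3LYP-D3(BJ)/6-31G(d)//B3LYP-D3(BJ)/def2-SVP in the gas phase. The fourth entry is a reaction energy of -29.7 kcal/mol between the reactant and the product, each at its lowest located minimum, in electronic energy at B3LYP/6-31G(d)//B3LYP-D3(BJ)/def2-SVP in the gas phase. The list closes with a reaction energy of -28.5 kcal/mol between the reactant and the product, each at its lowest located minimum, in electronic energy at M06-2X/6-311+G(d,p)//B3LYP-D3(BJ)/def2-SVP in the gas phase.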